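Which bonds get made and which get broken, by atom label, has to come out of this drawing: `CC/[CH:8]=[CH:3]/C(=[OH+])[CH:9]=[CH2:5]>>CC[C@H:8]1[CH2:5][CH+:9]C(O)=[CH:3]1`. The step drawn here, read from left to right, is a Nazarov cyclisation.

One bond is made, C5-C8, and none breaks outright. C5-C9 drops to a single bond and C3-C8 drops to a single bond.

Note to self: read the reactant as a chain. It is an open chain of five carbons, in the order C5, C9, the unlabelled central carbon, C3, C8, and its one positive charge is drawn on the oxygen. That oxygen bears a hydrogen and a double bond to the central carbon. The central carbon carries a vinyl arm on each side. One arm ends in C5, a methylene end with two hydrogens, joined by a double bond to C9, which bears one hydrogen. In the other arm C3, with one hydrogen, is double-bonded to C8, which bears one hydrogen and the ethyl group. Across that double bond the ethyl group and the central carbon stand trans as drawn. C5 and C8 are the two ends of the chain, and they are the atoms of the new bond.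

The product `CC[C@@H:8]1[CH:3]=C(O)[CH+:9][CH2:5]1` is a five-membered carbon ring closed by C5-C8. C8 is now a stereocentre bearing the ethyl group and a hydrogen, and C5 is a ring methylene. The oxygen is a neutral hydroxyl group on the central carbon, which has a double bond to C3, and the positive charge is drawn on C9.

Counted from the reactant at its lowest located minimum; in this class one molecule passes through the saddle point; all at B3LYP-D3(BJ)/def2-SVP in the gas phase, the geometries and harmonic frequencies too. Zero-point energy is what a molecule's vibrations keep at absolute zero; a barrier takes in its change from starting point to saddle point. 23.8 kcal/mol in electronic energy, 22.9 kcal/mol with zero-point energy: a correction of -0.9 kcal/mol. 133 reactions of the class are counted: their median correction is -0.8 kcal/mol, and four of five run from -1.0 kcal/mol to -0.5 kcal/mol. Taking 0.8 kcal/mol off the electronic barrier of each of these reactions gave the one with zero-point energy to within 0.3 kcal/mol in at least four cases in five: the margin to keep. Here: 23.0 kcal/mol with the median correction, 22.9 kcal/mol by the calculation: 0.1 kcal/mol apart, inside the margin.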